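Let us put the step on the board: `Fc1c(F)c(F)c([N:5]=[N+:3]=[N-:1])c(F)c1F.FC(F)[C:6]#[CH:4]>>Fc1c(F)c(F)c(-[n:5]2[n:3][n:1][cH:4][c:6]2C(F)F)c(F)c1F`. N5 carries a benzene ring with five fluorine atoms, and N1 stands at the open end of the azide chain with no group on it. On the alkyne, C6 carries the difluoromethyl group and C4 carries a hydrogen. Two bonds form, N5-C6 and N1-C4. The product has a ring of five atoms.

The step drawn here, read from left to right, is a 1,3-dipolar cycloaddition of an azide to an alkyne.

How high is the saddle point between these two ends? What becomes of that height as we pass from one kind of energy to the next? And from which zero do we count it?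

Here the level is ωB97M-V/def2-TZVP//B3LYP-D3(BJ)/def2-SVP in the gas phase, energies are told in electronic energy and a barrier is measured from the separated molecules, save where something else is named. Counted that way, the step has a 14.8 kcal/mol barrier above the separated molecules, in electronic energy at ωB97M-V/def2-TZVP//B3LYP-D3(BJ)/def2-SVP in the gas phase. Now we bring in zero-point energy, and the step shows a 15.7 kcal/mol barrier above the separated molecules, in electronic energy with zero-point energy at ωB97M-V/def2-TZVP//B3LYP-D3(BJ)/def2-SVP in the gas phase. The enthalpy of activation is the heat taken up at constant pressure in going from the starting molecules to the transition state. For that quantity we write a 15.2 kcal/mol barrier above the separated molecules, in enthalpy at ωB97M-V/def2-TZVP//B3LYP-D3(BJ)/def2-SVP in the gas phase. Free energy comes next, and the harmonic count has a 28.8 kcal/mol barrier above the separated molecules, in free energy (harmonic, 1 atm) at ωB97M-V/def2-TZVP//B3LYP-D3(BJ)/def2-SVP in the gas phase. A different treatment of the low modes brings us to a 29.7 kcal/mol barrier above the separated molecules, in free energy (low modes after Grimme, 1 atm) at ωB97M-V/def2-TZVP//B3LYP-D3(BJ)/def2-SVP in the gas phase. Our last change on this line is the standard state, which leaves a 26.9 kcal/mol barrier above the separated molecules, in free energy (harmonic, 1 M) at ωB97M-V/def2-TZVP//B3LYP-D3(BJ)/def2-SVP in the gas phase. The low-mode treatment at that standard state has a 27.8 kcal/mol barrier above the separated molecules, in free energy (low modes after Grimme, 1 M) at ωB97M-V/def2-TZVP//B3LYP-D3(BJ)/def2-SVP in the gas phase.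

Now we move the zero to the minimum at the reactant end of the path, where the calculation finds a 20.3 kcal/mol barrier above the complex of the two partners, in electronic energy at ωB97M-V/def2-TZVP//B3LYP-D3(BJ)/def2-SVP in the gas phase. From that same minimum, free energy brings a 23.1 kcal/mol barrier above the complex of the two partners, in free energy (harmonic, 1 atm) at ωB97M-V/def2-TZVP//B3LYP-D3(BJ)/def2-SVP in the gas phase. How far apart do the two zeros lie? Counted from the complex of the two partners the barrier in electronic energy at B3LYP-D3(BJ)/def2-SVP in the gas phase is 8.0 kcal/mol higher than counted from the separated molecules. The depth of the complex is no sharp number here: in a double-zeta basis close partners borrow each other's basis functions, and that lowers both the complex and the transition state by a few kcal/mol against the separated molecules.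

Where does the step lead? We arrive at a reaction energy that comes to -67.0 kcal/mol between the minima at the two ends of the path, in electronic energy at ωB97M-V/def2-TZVP//B3LYP-D3(BJ)/def2-SVP in the gas phase. We also note a reaction energy that comes to -64.8 kcal/mol between the minima at the two ends of the path, in electronic energy at B3LYP-D3(BJ)/def2-SVP in the gas phase.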